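I start from the drawing: `C[C:8]#[N+:2][CH2-:6].C[C:9](C)=[N:5]c1ccco1>>C[C:8]1=[N:2][CH2:6][N:5](c2ccco2)[C:9]1(C)C`. C8 carries a methyl group and is triple-bonded to N2, which bears the positive charge. N2 is joined to C6, a methylene end with the negative charge. In the other molecule, C9 carries two methyl groups and is double-bonded to N5. N5 carries a furan ring. Two bonds form: C8-C9 and C6-N5. C9-N5 drops to a single bond, and C8-N2 drops to a double bond. The product carries a five-membered ring.

The step drawn here, read from left to right, is a 1,3-dipolar cycloaddition of a nitrile ylide to an imine.

How high is the climb to the saddle point? And how many numbers can carry the name barrier for that one saddle point? I pin down my terms before I commit to anything: the setting, unless another is named: electronic energy, ωB97M-V/def2-TZVP//B3LYP-D3(BJ)/def2-SVP, the gas phase, with a barrier measured from the separated molecules. Here the saddle point has a barrier that comes to 4.3 kcal/mol in electronic energy above the separated molecules at ωB97M-V/def2-TZVP//B3LYP-D3(BJ)/def2-SVP in the gas phase.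

Now I walk through the kinds of energy, starting from that bare value. Zero-point energy is the energy of vibration that every molecule keeps at absolute zero. With that term included, the saddle point has a barrier that comes to 5.5 kcal/mol in electronic energy with zero-point energy above the separated molecules at ωB97M-V/def2-TZVP//B3LYP-D3(BJ)/def2-SVP in the gas phase. The barrier, counted from the separated molecules, rises by 1.2 kcal/mol when electronic energy with zero-point energy takes the place of electronic energy at B3LYP-D3(BJ)/def2-SVP in the gas phase.

Enthalpy comes next, and I write down a barrier that comes to 4.9 kcal/mol in enthalpy above the separated molecules at ωB97M-V/def2-TZVP//B3LYP-D3(BJ)/def2-SVP in the gas phase. The barrier, counted from the separated molecules, moves by 0.6 kcal/mol when enthalpy takes the place of electronic energy at B3LYP-D3(BJ)/def2-SVP in the gas phase: the two values count as about the same.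

Free energy is the next kind. The harmonic treatment gives a barrier that comes to 18.2 kcal/mol in free energy (harmonic, 1 atm) above the separated molecules at ωB97M-V/def2-TZVP//B3LYP-D3(BJ)/def2-SVP in the gas phase. The barrier, counted from the separated molecules, rises by 13.9 kcal/mol when free energy (harmonic, 1 atm) takes the place of electronic energy at B3LYP-D3(BJ)/def2-SVP in the gas phase.

Now the low modes. With their treatment switched, I note a barrier that comes to 18.7 kcal/mol in free energy (low modes after Grimme, 1 atm) above the separated molecules at ωB97M-V/def2-TZVP//B3LYP-D3(BJ)/def2-SVP in the gas phase. The barrier, counted from the separated molecules, rises by 14.4 kcal/mol when free energy (low modes after Grimme, 1 atm) takes the place of electronic energy at B3LYP-D3(BJ)/def2-SVP in the gas phase.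

The standard state is my last switch among the kinds of energy. Back in the harmonic treatment, I get a barrier that comes to 16.3 kcal/mol in free energy (harmonic, 1 M) above the separated molecules at ωB97M-V/def2-TZVP//B3LYP-D3(BJ)/def2-SVP in the gas phase. The barrier, counted from the separated molecules, rises by 12.0 kcal/mol when free energy (harmonic, 1 M) takes the place of electronic energy at B3LYP-D3(BJ)/def2-SVP in the gas phase. With the low modes treated as before, I get a barrier that comes to 16.8 kcal/mol in free energy (low modes after Grimme, 1 M) above the separated molecules at ωB97M-V/def2-TZVP//B3LYP-D3(BJ)/def2-SVP in the gas phase. The barrier, counted from the separated molecules, rises by 12.5 kcal/mol when free energy (low modes after Grimme, 1 M) takes the place of electronic energy at B3LYP-D3(BJ)/def2-SVP in the gas phase.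

That settles the kinds. Now I keep the geometries and change the method. With the saddle point and the minima on both sides kept as optimised at B3LYP-D3(BJ)/def2-SVP, the barrier in electronic energy above the separated molecules in the gas phase comes to 3.1 kcal/mol at B3LYP-D3(BJ)/def2-SVP, 5.2 kcal/mol at B3LYP-D3(BJ)/def2-TZVP, 4.3 kcal/mol at ωB97X-D/6-311+G(d,p), 3.9 kcal/mol at ωB97X-D/def2-SVP and 4.3 kcal/mol at ωB97M-V/def2-TZVP.

I take the shifts one at a time, each against the level of the geometry. Going from B3LYP-D3(BJ)/def2-SVP to B3LYP-D3(BJ)/def2-TZVP//B3LYP-D3(BJ)/def2-SVP, in electronic energy in the gas phase, raises the barrier, counted from the separated molecules, by 2.1 kcal/mol. Next, going from B3LYP-D3(BJ)/def2-SVP to ωB97X-D/6-311+G(d,p)//B3LYP-D3(BJ)/def2-SVP, in electronic energy in the gas phase, raises the barrier, counted from the separated molecules, by 1.2 kcal/mol. Then, going from B3LYP-D3(BJ)/def2-SVP to ωB97X-D/def2-SVP//B3LYP-D3(BJ)/def2-SVP, in electronic energy in the gas phase, moves the barrier, counted from the separated molecules, by 0.8 kcal/mol: the two values count as about the same.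

One question remains: where does the step lead? The path ends with a reaction energy that comes to -51.0 kcal/mol in electronic energy between the minima at the two ends of the path at B3LYP-D3(BJ)/def2-SVP in the gas phase. I also write down a reaction energy that comes to -60.8 kcal/mol in electronic energy between the minima at the two ends of the path at ωB97M-V/def2-TZVP//B3LYP-D3(BJ)/def2-SVP in the gas phase.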